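`Fc1ccc([N:4]=[N+:9]=[N-:5])cc1.C[CH:3]=[CH2:6]`

Which bonds between N4, N9, N5, C3 and C6 have to be made and broken in `Fc1ccc([N:4]=[N+:9]=[N-:5])cc1.C[CH:3]=[CH2:6]>>C[C@H:3]1[N:4](c2ccc(F)cc2)[N:9]=[N:5][CH2:6]1`? The step drawn here, read from left to right, is a 1,3-dipolar cycloaddition of an azide to an alkene.

Two bonds form, N4-C3 and N5-C6, and none breaks as drawn. C3-C6 drops to a single bond, and N4-N9 drops to a single bond.

What are the two molecules? The azide is a chain of three nitrogen atoms, N4, N9 and N5, with N4 bonded to a benzene ring that carries a fluorine atom para to it. N9 bears a formal positive charge and N5 a formal negative one. The alkene is propene, with C3 and C6 as its two doubly bonded carbons.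

What sits at the reacting atoms? C3 carries the methyl group and one hydrogen, and C6 is the methylene end, with two hydrogens. N4 carries the benzene ring, and N5 carries no substituent.

What does the product look like? It is a ring of five atoms, N4, N9, N5, C6 and C3 in that order, with N9 and N5 free of formal charge. C3 is a stereocentre there, drawn as one enantiomer.

The zero of every barrier is the separated molecules; all barriers rest on electronic energies from B3LYP-D3(BJ)/def2-SVP; no structure was relaxed in a solvent model: each such model acts on the gas-phase geometries as they are.

This step has a barrier of 12.7 kcal/mol in the gas phase and one of 13.2 kcal/mol in a conductor-like polarizable continuum model of toluene: a change of +0.5 kcal/mol.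

Across the 759 steps counted in this class, the shifts centre on a median of +0.9 kcal/mol, with eight of ten inside +0.4 kcal/mol to +1.6 kcal/mol; this step belongs to those counted and lies within that span.

When a further step of the class is taken up, the class's rule gives that step's barrier in the conductor-like model of toluene as the one in the gas phase plus 0.9 kcal/mol; the margin that goes with the estimate is 0.7 kcal/mol (so far does the span reach from its median); what the margin covers is the shift's spread among the counted steps, not a model's error; more than half of the median shift is margin here (0.7 kcal/mol of 0.9 kcal/mol): the direction carries to a further step, the size much less so.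

On the present step 12.7 kcal/mol plus 0.9 kcal/mol comes out at 13.6 kcal/mol, beside 13.2 kcal/mol computed in the conductor-like model of toluene, so that 0.4 kcal/mol lies between the two, inside the margin; the barrier in the gas phase, left as it is, lies 0.5 kcal/mol from the value computed in the conductor-like model of toluene.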